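`Fc1ccc([C:7]#[N+:6][O-:5])cc1.C/[CH:9]=[CH:3]/C>>C[C@@H:9]1[C:7](c2ccc(F)cc2)=[N:6][O:5][C@H:3]1C`

`Fc1ccc([C:7]#[N+:6][O-:5])cc1.C/[CH:3]=[CH:9]/C=O>>C[C@H:3]1[O:5][N:6]=[C:7](c2ccc(F)cc2)[C@@H:9]1C=O`

One class holds both reactions shown: taken from left to right as drawn, either one is a 1,3-dipolar cycloaddition of a nitrile oxide to an alkene.

Both reactions start from the same nitrile oxide: C7 carries a para-fluorophenyl group and is triply bonded to N6, and N6 is bonded to O5, with a formal positive charge on N6 and a formal negative charge on O5. Beside it, on the left-hand side of the methyl member and of the formyl member alike, stands an alkene with the double bond C9-C3 and a methyl group on C3. The right-hand side of each reaction holds one molecule, a five-membered ring of C7, N6, O5, C3 and C9, in which neither formal charge remains. Two bonds are new on the right-hand side: C7-C9 and O5-C3. No link between two atoms is gone outright, but C7-N6 drops to a double bond and C9-C3 drops to a single bond. The one group that is changed stands on C9: a methyl group in the methyl member, a formyl group in the formyl member. On both sides it is attached directly to C9, an atom whose bonds change. On the left-hand side C9 is one end of the double bond; on the right-hand side it is a ring atom bonded to C7 and C3.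

Lower means further towards the negative; at 1.0 kcal/mol or less apart, two reaction energies are too close to call; the structures of reactants and products were optimised once, in the gas phase, and both media use them; the level B3LYP-D3(BJ)/def2-SVP and electronic energy are common to the four reaction energies; a reaction energy is, for both members, the difference between the separate, relaxed molecules of the two sides, left-hand side subtracted from right-hand side.

Taken in the gas phase, the reaction energy is -44.3 kcal/mol in the methyl member's case and -39.5 kcal/mol in the formyl member's: the methyl member is lower in reaction energy by 4.8 kcal/mol.

In a conductor-like polarizable continuum model of toluene, -44.7 kcal/mol is computed as the reaction energy of the methyl member, -38.7 kcal/mol as that of the formyl member; the difference comes to 6.0 kcal/mol, and the lower value belongs to the methyl member.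

The formyl member's reaction energy less the methyl member's equals the energy of an exchange on paper, in which the formyl member's reaction runs forwards and the methyl member's backwards.

As the medium changes, the methyl member's reaction energy shifts by -0.4 kcal/mol, the formyl member's by +0.8 kcal/mol; the difference between the two changes by 1.2 kcal/mol, from +4.8 kcal/mol to +6.0 kcal/mol.

For 865 pairs from 961 reactions of the class, by size, reaction energies shift by 0.4 kcal/mol in the median and differences change by 0.3 kcal/mol; eight in ten differences change by no more than 0.7 kcal/mol; for the 624 pairs that can be ranked in the gas phase, the ranking in the conductor-like model of toluene is the same in 589, reversed in none and too close to call in 35; that count includes this pair.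

On a further pair from this class, the difference in the gas phase is kept as the estimate in the conductor-like model of toluene, with 0.7 kcal/mol either way covering eight cases out of ten; in 589 of the 624 ranked pairs the lower member stays the same; the 0.3 kcal/mol of a difference compares with 0.4 kcal/mol for a reaction energy on its own: larger, though not double; agreement between the two settings is counted; the accuracy of the continuum model is a separate matter.

For this pair the rule is off by 1.2 kcal/mol, a miss outside the 0.7 kcal/mol that covers eight pairs in ten; the ranking is the same both times: the methyl member lies lower in the gas phase and in the conductor-like model of toluene.

How often such an estimate holds was counted on some computed cases of the class; for further cases it may hold less often.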